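`C/[CH:9]=[CH:1]\OC(F)(F)F.C[C:10](=[O:2])[O:8][OH:3]`

Which groups sit on the reacting atoms? C9 and C1 are the two ends of a carbon-carbon double bond. C9 carries a methyl group and C1 carries a trifluoromethoxy group. In the partner, C10 carries a methyl group and the carbonyl oxygen O2, and a chain runs from C10 through O8 to O3 and on to H3. The reaction as drawn is `C/[CH:9]=[CH:1]\OC(F)(F)F.C[C:10](=[O:2])[O:8][OH:3]>>C[C@@H:9]1[C@H:1](OC(F)(F)F)[O:3]1.C[C:10]([OH:2])=[O:8]`. As drawn, from left to right, this step is an epoxidation of an alkene by a peracid (the Prilezhaev reaction).

Which bonds must change? C9-O3 and C1-O3 form, O3-O8 and O3-H3 break, and H3-O2 forms. C10-O2 drops to a single bond, O8-C10 rises to a double bond, and C9-C1 drops to a single bond.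

How high should the barrier be, and how much energy should the step release? The forecaster reasoned that the double bond would act as the nucleophile and O3 as the electrophile. The forecaster expected the methyl group to lower the barrier a little. It reasoned that the trifluoromethyl group would drain the lone pairs of its oxygen. The trifluoromethoxy group was thought to have only a weak net effect. The barrier should then sit a little under that of an unsubstituted alkene with this peracid. For the energy of the step, the forecaster reasoned that a weak oxygen-oxygen bond and a carbon-carbon pi bond would be traded for two strong carbon-oxygen bonds and a carbonyl bond, but was mistaken to count that carbonyl bond, which only replaces the peracid's own. It expected the trifluoromethoxy group neither to help nor to hurt much.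

What, then, is the height of the saddle point? Unless the sentence names something else, read every energy as electronic energy at ωB97M-V/def2-TZVP on geometries from B3LYP-D3(BJ)/def2-SVP in the gas phase and every barrier as measured from the separated molecules. The step carries a 24.3 kcal/mol barrier at ωB97M-V/def2-TZVP//B3LYP-D3(BJ)/def2-SVP in the gas phase, in electronic energy, above the separated molecules. The blind forecast of 15.0 kcal/mol for the barrier in electronic energy above the separated molecules at ωB97M-V/def2-TZVP//B3LYP-D3(BJ)/def2-SVP in the gas phase turned out 9.3 kcal/mol too low.

Does that height depend on the kind of energy? With zero-point energy the step shows a 24.0 kcal/mol barrier at ωB97M-V/def2-TZVP//B3LYP-D3(BJ)/def2-SVP in the gas phase, in electronic energy with zero-point energy, above the separated molecules. Enthalpy brings a 24.0 kcal/mol barrier at ωB97M-V/def2-TZVP//B3LYP-D3(BJ)/def2-SVP in the gas phase, in enthalpy, above the separated molecules. Free energy comes next, with a 35.0 kcal/mol barrier at ωB97M-V/def2-TZVP//B3LYP-D3(BJ)/def2-SVP in the gas phase, in free energy (harmonic, 1 atm), above the separated molecules. The treatment of the low modes then leads to a 36.6 kcal/mol barrier at ωB97M-V/def2-TZVP//B3LYP-D3(BJ)/def2-SVP in the gas phase, in free energy (low modes after Grimme, 1 atm), above the separated molecules.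

What does the standard state do? It names the condition at which each species is counted: the molar state fixes the concentration of each dissolved species, and the atmospheric state fixes the pressure of a gas. The harmonic treatment at the molar state comes to a 33.1 kcal/mol barrier at ωB97M-V/def2-TZVP//B3LYP-D3(BJ)/def2-SVP in the gas phase, in free energy (harmonic, 1 M), above the separated molecules. The low-mode treatment at that state comes to a 34.7 kcal/mol barrier at ωB97M-V/def2-TZVP//B3LYP-D3(BJ)/def2-SVP in the gas phase, in free energy (low modes after Grimme, 1 M), above the separated molecules.

From where is the climb counted? Up to here the zero has been the separated molecules. The two partners also form a complex, and that minimum at the reactant end of the path is a second zero. Counted from it, the step has a 28.8 kcal/mol barrier at ωB97M-V/def2-TZVP//B3LYP-D3(BJ)/def2-SVP in the gas phase, in electronic energy, above the complex of the two partners. The low-mode free energy from that complex stands at a 28.5 kcal/mol barrier at ωB97M-V/def2-TZVP//B3LYP-D3(BJ)/def2-SVP in the gas phase, in free energy (low modes after Grimme, 1 atm), above the complex of the two partners.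

Where does the step lead? The path shows a reaction energy of -59.3 kcal/mol at ωB97M-V/def2-TZVP//B3LYP-D3(BJ)/def2-SVP in the gas phase, in electronic energy, between the minima at the two ends of the path. The same path also carries a reaction energy of -58.7 kcal/mol at B3LYP-D3(BJ)/def2-SVP in the gas phase, in electronic energy, between the minima at the two ends of the path. The two sides show a reaction energy of -53.1 kcal/mol at ωB97M-V/def2-TZVP//B3LYP-D3(BJ)/def2-SVP in the gas phase, in electronic energy, between the separate, relaxed molecules of the two sides. The blind forecast of -55.0 kcal/mol for the reaction energy in electronic energy between the separate, relaxed molecules of the two sides at ωB97M-V/def2-TZVP//B3LYP-D3(BJ)/def2-SVP in the gas phase turned out 1.9 kcal/mol too low, which counts as a hit.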